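`C[C:8]#[CH:7].CC(C)C[S:3][OH:2]`

Two bonds have to form, C7-H2 and C8-S3, and one has to break, O2-H2, in `C[C:8]#[CH:7].CC(C)C[S:3][OH:2]>>CC(C)C[S@@:3]([C:8](C)=[CH2:7])=[O:2]`. The step drawn here, read from left to right, is a syn addition of a sulfenic acid to an alkyne over five centres, giving the vinyl sulfoxide.

In the structures on the left, H2 is bonded to O2, O2 to S3, and S3 carries a branched four-carbon chain. In the alkyne, C7 is the terminal carbon, with one hydrogen of its own, and C8 bears the methyl group. On the right, the former H2 stands on C7 and S3 on C8, so C7 carries two hydrogens. S3 is now a stereocentre, bonded to C8, O2 and the chain. C7-C8 is drawn triple on the left and double on the right, and O2-S3 single on the left and double on the right. H2 has to pass from O2 to C7, and S3 has to bind C8, in the same step.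

The open matters are the place of the saddle point, its height, and the order in which the bonds change. For all that comes next, unless something else is named, barriers are counted from the complex of the two partners and given in electronic energy, in the gas phase, at B3LYP-D3(BJ)/def2-SVP, and the bond orders are of Wiberg's kind, in the IAO basis and the charges are IAO charges. The bonds to watch on the path are C7-H2, C8-S3 and O2-H2, and the calculation finds that at 25% of the stretch of the path in which the bonds change, the electronic energy at B3LYP-D3(BJ)/def2-SVP in the gas phase is 11.6 kcal/mol above the complex of the two partners, with C7-H2 at 1.74 Å (bond order 0.13), C8-S3 at 2.59 Å (0.14), O2-H2 at 1.01 Å (0.73).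

Somewhere between the two drawn structures the path has its highest point: where does the transition state lie? 49% of the stretch of the path in which the bonds change lies before the transition state. And how far have the three bonds come at that saddle point? Early or late is judged here by the bond orders: on average the three forming and breaking bonds have come 41% of their way at the transition state (early under 40%, late over 60%), which makes it central; the place on the way, in per cent of the stretch, is a second measure.

What does it cost to reach it? The calculation has a barrier that comes to 16.7 kcal/mol in electronic energy above the complex of the two partners at B3LYP-D3(BJ)/def2-SVP in the gas phase. Beside it stands a barrier that comes to 19.9 kcal/mol in electronic energy above the complex of the two partners at ωB97M-V/def2-TZVP//B3LYP-D3(BJ)/def2-SVP in the gas phase.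

H2 is the atom shared by two of the changing bonds, O2-H2 and C7-H2. Do O2-H2 and C7-H2 change one after the other? Along the path O2-H2 and C7-H2 change together. At the transition state, O2-H2 and C7-H2 are about equally far along.

Where does each of the three bonds pass the middle of its change? C7-H2 reaches half of its change at 52% of the stretch of the path in which the bonds change, C8-S3 reaches half of its change at 52% of that stretch and O2-H2 reaches half of its change at 52% of that stretch.

Past the saddle point, H2 and S3 are again the atoms to look at, and at 97% of the stretch of the path in which the bonds change, the electronic energy at B3LYP-D3(BJ)/def2-SVP in the gas phase is 9.9 kcal/mol below the complex of the two partners, with C7-H2 at 1.10 Å (bond order 0.89), C8-S3 at 2.01 Å (0.76), O2-H2 at 1.96 Å (0.05). The path goes on beyond the point at 97% of that stretch: the energy there is still 6.9 kcal/mol above the minimum at the product end of the path. The step has a reaction energy of -16.8 kcal/mol in electronic energy between the minima at the two ends of the path at B3LYP-D3(BJ)/def2-SVP in the gas phase. Oxidised sulfur needs a larger basis than def2-SVP. This step's reaction energy is better taken from ωB97M-V/def2-TZVP, which on the same geometries gives -23.8 kcal/mol.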